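On the alkene `CC/[CH:9]=[CH:4]/[N+](=O)[O-]`, C4 carries the nitro group and C9 carries the ethyl group, and each of these two carbons also bears one hydrogen. The other partner, `[CH2:3]=[N+:7]=[N-:5]`, has a methylene carbon, C3, at one end and a bare nitrogen, N5, at the other, with N7 in the middle.

Which bonds can form? Each end of the three-atom partner must find one alkene carbon, and there are two ways to arrange this. On the nitro-bearing carbon at carbon path, `[CH2:3]=[N+:7]=[N-:5].CC/[CH:9]=[CH:4]/[N+](=O)[O-]>>CC[C@H:9]1[N:5]=[N:7][CH2:3][C@@H:4]1[N+](=O)[O-]`, C3-C4 and N5-C9 form. On the nitro-bearing carbon at nitrogen path, `[CH2:3]=[N+:7]=[N-:5].CC/[CH:9]=[CH:4]/[N+](=O)[O-]>>CC[C@H:9]1[CH2:3][N:7]=[N:5][C@@H:4]1[N+](=O)[O-]`, C3-C9 and N5-C4 form. On each of them C3-N7 drops to a single bond, and C4-C9 drops to a single bond. Both products hold a ring of five atoms.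

What would the structures lead one to expect? The forecaster reasoned that C3 would be the nucleophilic end of the partner and N5 the weaker end. It reasoned that the nitro group would draw density from C4 and leave C9 as the electrophilic site. The forecaster judged that pairing C3 with C9 and N5 with C4 should be the best match, and that the rival pairing would be a mismatch in polarity. The forecaster expected that the nitro-bearing carbon at nitrogen path would have the lower barrier, and it guessed a size for the gap.

The level is ωB97M-V/def2-TZVP//B3LYP-D3(BJ)/def2-SVP in the gas phase and the energies are given in electronic energy, unless something else is named; a barrier is counted from the separated molecules. The blind forecast that the nitro-bearing carbon at nitrogen path would have the lower barrier holds: the barrier in electronic energy above the separated molecules at ωB97M-V/def2-TZVP//B3LYP-D3(BJ)/def2-SVP in the gas phase on the nitro-bearing carbon at nitrogen path, 10.3 kcal/mol, is lower than that on the nitro-bearing carbon at carbon path, 12.8 kcal/mol. On the size of the gap, the blind forecast of 5.0 kcal/mol for the gap by which the nitro-bearing carbon at nitrogen path would lie below the other, both barriers taken in electronic energy above the separated molecules at ωB97M-V/def2-TZVP//B3LYP-D3(BJ)/def2-SVP in the gas phase, came out 2.5 kcal/mol too large.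

How do the two paths stand side by side? The barrier in electronic energy above the separated molecules at ωB97M-V/def2-TZVP//B3LYP-D3(BJ)/def2-SVP in the gas phase of the nitro-bearing carbon at nitrogen path lies 2.5 kcal/mol below that of the nitro-bearing carbon at carbon path, and the nitro-bearing carbon at nitrogen path is favoured over the nitro-bearing carbon at carbon path, of the paths computed.

What do the two transition states look like? At each of them the reacting atoms form a ring of five atoms. The bond orders are of Wiberg's kind, in the IAO basis and the charges are IAO charges, at B3LYP-D3(BJ)/def2-SVP. The transition state is early in both paths.

How far have the new bonds come? C3-C4 has covered 34% of the way to its product bond order at the transition state of the nitro-bearing carbon at carbon path, and N5-C9 has covered 34% of the way to its product bond order. N5-C9 and C3-C4 are about equally far along at the transition state of the nitro-bearing carbon at carbon path.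

Now the pair of new bonds on the other path. C3-C9 has covered 41% of the way to its product bond order at the transition state of the nitro-bearing carbon at nitrogen path, and N5-C4 has covered 21% of the way to its product bond order. At the transition state of the nitro-bearing carbon at nitrogen path, C3-C9 is further along than N5-C4.

Where does the charge stand at these two structures? At the carbon end of the three-atom partner, the charge on C3 at the transition state of the nitro-bearing carbon at carbon path, -0.27 e, and that at the transition state of the nitro-bearing carbon at nitrogen path, -0.27 e, are about the same. At its nitrogen end, the charge on N5 at the transition state of the nitro-bearing carbon at carbon path, -0.08 e, is more negative than that at the transition state of the nitro-bearing carbon at nitrogen path, -0.05 e. The nitro-bearing carbon appears as C4 with a charge of -0.13 e at the transition state of the nitro-bearing carbon at carbon path and as C4 with a charge of -0.17 e at the transition state of the nitro-bearing carbon at nitrogen path. The ethyl-bearing carbon appears as C9 with a charge of -0.12 e at the transition state of the nitro-bearing carbon at carbon path and as C9 with a charge of -0.10 e at the transition state of the nitro-bearing carbon at nitrogen path.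

How do the two reactions end? The reaction energy in electronic energy between the separate, relaxed molecules of the two sides at ωB97M-V/def2-TZVP//B3LYP-D3(BJ)/def2-SVP in the gas phase on the nitro-bearing carbon at carbon path, -39.3 kcal/mol, is lower than that on the nitro-bearing carbon at nitrogen path, -35.9 kcal/mol.

One more pair of barriers stands beside those above: the barrier in electronic energy above the separated molecules at B3LYP-D3(BJ)/def2-SVP in the gas phase on the nitro-bearing carbon at nitrogen path, 7.1 kcal/mol, is lower than that on the nitro-bearing carbon at carbon path, 9.6 kcal/mol.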